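The bonds to make and break are all there in the drawing: `CCO[C@H:9](C)[CH2:8][N+:6](C)(C)[O-:2]>>CCO[C:9](C)=[CH2:8].C[N:6](C)[OH:2]`. H9-O2 forms, H9-C9 breaks, C8-N6 breaks, and C9-C8 rises to a double bond. That is one bond formed and two broken, with C9 and C8 left joined by a double bond.

Now the starting material, `CCO[C@H:9](C)[CH2:8][N+:6](C)(C)[O-:2]`, which is an amine oxide. N6 carries two methyl groups, C8 and O2, and it bears a formal plus charge. O2 is bonded to N6 alone and bears a formal minus charge, so the molecule as a whole is neutral. C8 is a methylene group. Its neighbour C9 is a stereocentre carrying H9, a methyl group and an ethoxy group.

Walk along the chain from O2: N6, C8, C9, H9. The oxygen that picks up the hydrogen and the hydrogen itself belong to the same molecule, and the left side of the drawing shows no second reagent. One molecule goes in and two come out.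

The right side is plain to read. In `[CH2:8]=[C:9](C)OCC`, C9 keeps its methyl and ethoxy groups and C8 is the terminal methylene of the double bond, so this product is an enol ether, and C9 is no longer a stereocentre. In `C[N:6](C)[OH:2]`, N6 carries its two methyl groups and O2, O2 carries the former H9, and the formal charges are gone. The ethyl group, the ether oxygen and the methyl groups on N6 carry no reacting labels, and their bonds stay as drawn.

What a chemist planning this step asks next is how high its barrier is.

Each number in a solvent rests on single points at the gas-phase geometries, in electronic energy at B3LYP-D3(BJ)/def2-SVP, and is set against the gas phase; the barrier is counted from the minimum at the reactant end of the path; up to 0.5 kcal/mol counts as about the same.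

For the step as drawn, the calculation gives a barrier of 23.7 kcal/mol in the gas phase.

Acetonitrile raises the barrier by 4.0 kcal/mol in the conductor-like model and raises it by 3.1 kcal/mol in SMD.

H9 is the one hydrogen on C9.

Toluene raises the barrier by 2.1 kcal/mol in the conductor-like model and raises it by 1.2 kcal/mol in SMD.

Of the two solvents in the conductor-like model, acetonitrile gives the higher barrier, by 1.9 kcal/mol.

By charge is meant the IAO charge.

The named atoms, as drawn, are the oxide oxygen O2, the nitrogen N6, the methylene carbon C8, the stereocentre C9 and its hydrogen H9: at them H9-O2 forms, H9-C9 and C8-N6 break, and C9-C8 rises to a double bond.

Signs aside, the named atoms bear 0.30 e less charge at the transition state than at the reactant end of the path.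

In every 100 steps computed alike whose named atoms bear over 0.10 e less charge, signs aside, at the transition state, acetonitrile in the conductor-like model lowers the barrier in 31, raises it in 34 and leaves it about the same in 35: this step belongs to the 34 with the higher barrier; in SMD acetonitrile raises this step's barrier. On the same geometries the more reliable ωB97M-V/def2-TZVP gives this step a gas-phase barrier of 32.6 kcal/mol.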